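The forecaster's first thought on seeing the structures was that a great deal would have to happen at once. I put the drawing in front of me: `N/[C:9](C[C:7](=O)[OH:6])=[CH:8]\O>>N[C@:9]1([CH:8](O)[OH:6])C[C:7]1=O`. I read it atom by atom and commit to each reading before I move on.

On the left, C9 carries the amino group and a double bond to C8. C8 carries a hydroxyl group. C9 also reaches C7, the carboxyl carbon, through one methylene carbon. O6 is the hydroxyl oxygen of that carboxyl group. On the right, C7, C9 and the methylene carbon make a three-membered ring. C7 keeps its carbonyl oxygen. The nitrogen stays on C9. O6 now stands on C8, and it brings its hydrogen along. C8 therefore carries two hydroxyl groups. C9 ends with four partners other than hydrogen: the nitrogen, C8, C7 and the methylene carbon.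

Now bond by bond. C7-C9 forms. C8-O6 forms. C7-O6 breaks. C9-C8 drops to a single bond. The reacting atoms C7, C9, C8 and O6 form a ring of four atoms at the transition state. That much I can settle from the drawing.

Now the forecaster's reasoning, one link at a time. The forecaster reasoned that the new carbon-carbon bond would join two atoms of ill-matched polarity. The forecaster pictured the hydroxyl oxygen crossing a four-centre arrangement with the leaving oxygen and the receiving carbon far apart. The forecaster argued that an oxygen leaving without protonation would be a poor leaving group. It reasoned that the small ring of the product would already be felt at the transition state. The forecaster judged that a geminal diol would be an unfavourable replacement for a carbonyl, a mistaken premise here, since the diol forms at the enol carbon C8 and no carbonyl is lost. The forecaster concluded that each of these would add to the barrier. It concluded that the transition state would be late, and that it would look more like the product than the open chain. The forecaster expected C7-C9 to be short already for a forming bond. It expected the migrating oxygen to be close to C8 by then.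

That closes the forecast. I want three things from the calculation: a height, the lengths, and the look of the saddle point. One at a time, and the height comes first. The level is ωB97M-V/def2-TZVP//B3LYP-D3(BJ)/def2-SVP in the gas phase and the energies are given in electronic energy, unless something else is named; a barrier is counted from the minimum at the reactant end of the path. Keeping the structures of the saddle point and of the minima on both sides as B3LYP-D3(BJ)/def2-SVP gave them, the barrier in electronic energy above the minimum at the reactant end of the path in the gas phase is 86.4 kcal/mol at B3LYP-D3(BJ)/def2-SVP, 88.6 kcal/mol at M06-2X/def2-TZVP and 86.6 kcal/mol at ωB97M-V/def2-TZVP. The blind forecast of 55.0 kcal/mol for the barrier in electronic energy above the minimum at the reactant end of the path at ωB97M-V/def2-TZVP//B3LYP-D3(BJ)/def2-SVP in the gas phase came out 31.6 kcal/mol too low.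

I also want the two ends of the path compared. Here I note a reaction energy in electronic energy between the minima at the two ends of the path at ωB97M-V/def2-TZVP//B3LYP-D3(BJ)/def2-SVP in the gas phase that comes to 45.4 kcal/mol.

Now the geometry. I start with the bond that closes the ring. The optimised structure has C7-C9 measuring 1.64 Å at the transition state. The forecast of 2.05 Å for C7-C9 came out 0.41 Å too long. I note C7-C9 measuring 1.49 Å at the product end of the path as well.

Then I go to the new bond of the migrating oxygen. The computed structure has C8-O6 measuring 1.86 Å at the transition state. The forecast of 1.95 Å for C8-O6 came out 0.09 Å too long, which counts as a hit. The path ends with C8-O6 measuring 1.40 Å at the product end of the path.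

Last among the lengths comes the bond that breaks. I find C7-O6 measuring 1.34 Å at the reactant end of the path, then C7-O6 measuring 1.69 Å at the transition state. Along the path C7-O6 and C8-O6 change together.

Next I take the motion that carries the atoms over the top. In the calculation there is a single imaginary frequency of 608i cm-1. The path has a single stage. I split that motion into its parts. C8-O6 makes up 52% of the stretching of the three forming and breaking bonds in the imaginary mode, and C7-O6 makes up 27% of the stretching of the three forming and breaking bonds in the imaginary mode. C7-C9 makes up 22% of the stretching of the three forming and breaking bonds in the imaginary mode.

I want a second measure of bonding beside the lengths. The bond orders are of Wiberg's kind, in the IAO basis and the charges are IAO charges, at B3LYP-D3(BJ)/def2-SVP. The three bonds I have followed show a bond order of 0.64 for C7-C9 at the transition state, a bond order of 0.44 for C8-O6 and a bond order of 0.54 for C7-O6. Beside them stands a bond order of 1.09 for C9-C8.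

I follow the charge on the two atoms of the new oxygen bond. For the carbon I read -0.05 e on C8 at the reactant end of the path, then 0.27 e on C8 at the transition state. For the oxygen I read -0.46 e on O6 at the reactant end of the path, then -0.53 e on O6 at the transition state.

One question remains: how far each bond has travelled. Of the two new bonds, C7-C9 has covered 70% of the way to its product bond order, and C8-O6 has covered 45% of the way to its product bond order. For the bond that breaks, C7-O6 has covered 51% of the way to its product bond order. The three forming and breaking bonds have made 55% of their change in bond order on average. The blind forecast that the transition state would be late does not hold: this is a central transition state.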